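`Fc1ccccc1[C:3]#[N+:6][S-:2].CS[CH:9]=[CH2:5]>>CS[C@@H:9]1[C:3](c2ccccc2F)=[N:6][S:2][CH2:5]1`

`N#Cc1ccc([C:3]#[N+:6][S-:2])cc1.CS[CH:9]=[CH2:5]>>CS[C@@H:9]1[C:3](c2ccc(C#N)cc2)=[N:6][S:2][CH2:5]1`

The pair shown is made of two reactions of a single class: from left to right as drawn, a 1,3-dipolar cycloaddition of a nitrile sulfide to an alkene each time.

Same in both members: the alkene on the left-hand side and the three-atom chain it meets. The left-hand side of each reaction holds two molecules. One is the nitrile sulfide, with C3, N6 and S2 in a row, a formal plus on N6 and a formal minus on S2. The other is the alkene, with C9 carrying the methylthio group and C5 as the methylene end. The right-hand side of each holds one molecule, a five-membered ring of C3, N6, S2, C5 and C9, with no formal charges.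

Two bonds form, in both members: C3-C9 and S2-C5. C9-C5 drops to a single bond. C3-N6 is drawn triple on the left-hand side and double on the right-hand side. No pair of atoms bonded on the left-hand side comes apart.

The one group that changes from member to member is the aryl group on C3. In the 2-fluorophenyl member, fluorine stands on the ring carbon next to the one bonded to C3. In the 4-cyanophenyl member, the cyano group stands on the ring carbon opposite that one. On both sides of each reaction, the aryl ring is bonded directly to C3, an atom whose bonds change. The fluorine is three bonds from C3, the cyano carbon five.

The same structures, optimised at B3LYP-D3(BJ)/def2-SVP, are used for both kinds of energy, and the harmonic frequencies come from that level; one definition serves both members: right-hand side less left-hand side, taken between the separate, relaxed molecules of the two sides; only the kind of energy changes; level and medium stay B3LYP-D3(BJ)/def2-SVP and the gas phase; reaction energies are ranked with their signs, the more negative being the lower, and not ranked at 1.0 kcal/mol or less apart; zero-point correction means adding, for each molecule, the energy that its harmonic vibrations keep at absolute zero.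

In electronic energy the 2-fluorophenyl member shows a reaction energy of -44.6 kcal/mol, the 4-cyanophenyl member one of -45.7 kcal/mol: a difference of 1.1 kcal/mol, and the 4-cyanophenyl member lies lower.

Taken in the zero-point-corrected energy, the reaction energy is -41.0 kcal/mol in the 2-fluorophenyl member's case and -42.1 kcal/mol in the 4-cyanophenyl member's; the 4-cyanophenyl member's reaction energy is the lower of the two, by 1.1 kcal/mol.

Subtracting the 2-fluorophenyl member's reaction energy from the 4-cyanophenyl member's gives the energy of a formal exchange: the 4-cyanophenyl member's reaction forwards, the 2-fluorophenyl member's backwards.

On going from electronic energy to the zero-point-corrected energy the reaction energy of the 2-fluorophenyl member shifts by +3.6 kcal/mol, the one of the 4-cyanophenyl member by +3.6 kcal/mol: the difference stays at -1.1 kcal/mol, the same to the tenth.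

For 1,131 pairs from 621 reactions of the class, this change of the kind of energy shifts a reaction energy by 3.9 kcal/mol and the difference within a pair by 0.3 kcal/mol, median sizes; in eight pairs out of ten the difference changes by at most 0.7 kcal/mol; a lower member can be named in electronic energy in 879 pairs: in the zero-point-corrected energy the same member is lower in 833, the other in none, and the call is too close in 46; this pair is part of that count.

If a further pair from the class is to be judged, take the difference in the zero-point-corrected energy to be its value in electronic energy: within 0.7 kcal/mol of that value eight times out of ten; the ranking is kept in 833 of 879 ranked pairs; for a single reaction energy the median shift is 3.9 kcal/mol, two times the difference's 0.3 kcal/mol or more; the accuracy of the harmonic treatment is not what these counts test.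

In this pair the difference is the same to the tenth at both settings, within the rule's 0.7 kcal/mol; and the 4-cyanophenyl member keeps the lower reaction energy from electronic energy to the zero-point-corrected energy.

How often such an estimate holds was counted on some computed cases of the class; for further cases it may hold less often.

With the geometries unchanged, a better level, ωB97M-V/def2-TZVP, gives electronic reaction energies of -51.3 kcal/mol for the 2-fluorophenyl member and -52.8 kcal/mol for the 4-cyanophenyl member.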